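The forecaster had the drawn structures, the list of bonds that change, the chair shape and the method to be used, and no computed number at all. The starting material is `C=COC/C=C/COC`, drawn with its labels as `COC/[CH:6]=[CH:8]/[CH2:3][O:4][CH:9]=[CH2:7]`, and the product is `[CH2:3]=[CH:8][C@H:6]([CH2:7][CH:9]=[O:4])COC`. Anyone can read the change off the drawings. C7, the free end of the vinyl group on O4, becomes attached to C6, and C7-C6 forms. The link from O4 to the allyl methylene carbon is given up, and O4-C3 breaks. C9-O4 rises to a double bond, which makes the aldehyde, and C3-C8 rises to a double bond, which makes the new terminal alkene. C7-C9 drops to a single bond, and C8-C6 drops to a single bond. The six reacting atoms form a ring at the transition state, in a chair. C6 also carries a methoxymethyl group.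

The forecaster reasoned that this group would matter for the barrier. It thought that the ether oxygen of the group would exert only a mild pull on C6. The forecaster argued that a substituent of the alkyl type at the carbon taking the new bond should push the barrier a little above that of the bare parent ether. It reasoned that the charge separation at the transition state would get no help from such a group. For the geometry, the forecaster pictured a breaking carbon-oxygen bond that would be stretched beyond a normal single bond but still present. It expected the forming carbon-carbon bond to be still long, since it thought that carbon-carbon bonding would develop later than the cleavage. From a partly broken bond, a partly made bond and a partly developed aldehyde, the forecaster concluded that the transition state would be central.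

Now to the optimised saddle point, starting with the new bond. The structure has C7-C6 measuring 2.34 Å at the transition state, against C7-C6 measuring 1.54 Å at the product end of the path. On that distance, the blind forecast of 2.25 Å for C7-C6 at the transition state came out 0.09 Å too short, which counts as a hit. The ether link comes next, and the calculation finds O4-C3 measuring 1.93 Å, set beside O4-C3 measuring 1.42 Å at the reactant end of the path. The blind forecast of 1.92 Å for O4-C3 at the transition state came out 0.01 Å too short, which counts as a hit. The saddle point is a proper one, with a single imaginary frequency of 438i cm-1.

How far have the bonds come by then? A word on definitions: bond orders are Wiberg bond orders in the IAO basis and charges are IAO charges, at B3LYP-D3(BJ)/def2-SVP. By this count, C7-C6 has covered 32% of the way to its product bond order at the transition state, and O4-C3 has covered 54% of the way to its product bond order. For the pair, the two forming and breaking bonds have made 43% of their change in bond order on average. As to where the saddle point lies on the path, the blind forecast that the transition state would be central holds: this is a central transition state.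

What remains is the height of the climb. For the convention, energies are given in electronic energy at M06-2X/def2-TZVP//B3LYP-D3(BJ)/def2-SVP in the gas phase, unless something else is named, and a barrier is counted from the minimum at the reactant end of the path. The product side lies at a -14.1 kcal/mol reaction energy in electronic energy between the minima at the two ends of the path at M06-2X/def2-TZVP//B3LYP-D3(BJ)/def2-SVP in the gas phase. The geometry method on its own yields a 26.3 kcal/mol barrier in electronic energy above the minimum at the reactant end of the path at B3LYP-D3(BJ)/def2-SVP in the gas phase. The reference method puts the rearrangement at a 32.2 kcal/mol barrier in electronic energy above the minimum at the reactant end of the path at M06-2X/def2-TZVP//B3LYP-D3(BJ)/def2-SVP in the gas phase. Against this figure, the blind forecast of 28.0 kcal/mol for the barrier in electronic energy above the minimum at the reactant end of the path at M06-2X/def2-TZVP//B3LYP-D3(BJ)/def2-SVP in the gas phase came out 4.2 kcal/mol too low.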